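Exam question: which numbers can be quoted as the barrier of the step `c1[n:6]c2c(c(O)c1C(Nc1nccs1)=O)cccc2OC.C[CH2:8][Br:7]>>c1c(c2[n+:6](cc(C(Nc3sccn3)=O)c(c2cc1)O)[CH2:8]C)OC.[Br-:7]`?

The reacting atoms of the substrate and the bromoethane can be read off the drawing. N6 is a ring nitrogen with no substituent, and its two ring neighbours are a carbon bearing one hydrogen and a ring-fusion carbon. The hydrogen-bearing carbon stands next to the carbon that carries the amide group, and the ring-fusion carbon stands next to the carbon that carries the methoxy group. C8 carries a methyl group, two hydrogens and Br7. In the product N6 bears the ethyl group and a formal positive charge, and Br7 is a bromide ion. N6-C8 forms and C8-Br7 breaks.

The drawing shows a substitution of halide by the ring nitrogen of a pyridine-type ring.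

How high is the saddle point of this step? In which kind of energy is its height given, and from which zero is it counted?

For all that comes now, barriers start from the separated molecules, in gas-phase electronic energy, where nothing else is named. Both geometries and energies were computed with OrbMol v2, which is a neural network potential. In these terms the calculation gives the step a 29.3 kcal/mol barrier, in electronic energy, above the separate molecules. The path was followed from one initial conformer.

The next kind of energy on hand is free energy. The treatment of low modes after Grimme places each vibration's entropy between that of a harmonic oscillator and that of a free rotor, the softer the vibration the closer to the rotor, and leaves zero-point energy and enthalpy harmonic. Free energy (298 K, 1 atm, low modes after Grimme) in place of electronic energy lifts the barrier from the separated molecules by 13.4 kcal/mol. The step then shows a 42.7 kcal/mol barrier, in free energy, above the separated molecules.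

From which zero is the count made? The two partners offer a second one beside the separated molecules. The same saddle point carries a 35.5 kcal/mol barrier, in electronic energy, above the complex of the two partners. Counting from the partners' complex instead of the separated molecules puts 6.2 kcal/mol on the electronic barrier. Beside these stands a 36.8 kcal/mol barrier, in free energy, above the two partners' complex. The potential imitates ωB97M-V/def2-TZVPD.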